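Start with what you can read off the drawing. In `CC[CH:2]=[N+:5]=[N-:7]` the carbon C2 carries an ethyl group and one hydrogen. It is double-bonded to N5, which is double-bonded in turn to the end nitrogen N7, and N7 carries no group at all. Now the partner, `C1[CH:8]=[CH:9]1`: a three-membered ring in which C8 and C9 each carry one hydrogen, share the double bond and are both joined to a methylene carbon. That ethyl group on C2 is the one substituent near the reacting atoms, and the methylene carbon of the small ring is the one other group beside them.

What has to happen? Two bonds form, C2-C8 and N7-C9. C2-N5 drops to a single bond, and C8-C9 drops to a single bond as well. The whole change runs `CC[CH:2]=[N+:5]=[N-:7].C1[CH:8]=[CH:9]1>>CC[C@@H:2]1[N:5]=[N:7][C@@H:9]2C[C@H:8]12`. At the transition state the reacting atoms form a ring of five atoms. The product keeps the three-membered ring and shares an edge of it with a new five-membered ring of C2, N5, N7, C9 and C8.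

So where is the fork? Both paths make the same bonds. What tells them apart is a name: path 1 leads to `CC[C@@H:2]1[N:5]=[N:7][C@@H:9]2C[C@H:8]12` and path 2 leads to `CC[C@H:2]1[N:5]=[N:7][C@@H:9]2C[C@H:8]12`. Compare the two drawings and you will find that the configuration at C2 differs, while C8 and C9 have the same configuration in both.

What might you guess from the drawings alone? The forecaster reasoned that path 1 would put the ethyl group on the same side of the new ring as the methylene carbon. The forecaster reasoned that path 2 would put it on the opposite side. The forecaster thought that the ethyl group would press on that rigid methylene bridge on path 1. On path 2 the ethyl group should point into open space. The forecaster reasoned that nothing on the diazo partner could offer an attraction to make up for that. The forecaster expected that path 2 would have the lower barrier.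

Unless something else is named, an energy here is an electronic energy at ωB97M-V/def2-TZVP on geometries from B3LYP-D3(BJ)/def2-SVP in the gas phase, and a barrier is counted from the separated molecules. On the two barriers, the blind forecast that path 2 would have the lower barrier does not hold: the barrier in electronic energy above the separated molecules at ωB97M-V/def2-TZVP//B3LYP-D3(BJ)/def2-SVP in the gas phase on path 1, 7.6 kcal/mol, and that on path 2, 7.4 kcal/mol, are about the same.

How wide is the gap between them? The barrier in electronic energy above the separated molecules at ωB97M-V/def2-TZVP//B3LYP-D3(BJ)/def2-SVP in the gas phase of path 2 and that of path 1 lie 0.2 kcal/mol apart, which counts as about the same. Path 2 and path 1 lie too close to name a winner.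

What about the transition states themselves? By bond order is meant the Wiberg bond order in the IAO basis, at B3LYP-D3(BJ)/def2-SVP. Set the two saddle points side by side and the two paths are about the same in the C2-C8 distance, the N7-C9 distance, the share of its change in bond order that C2-C8 has made and the share of its change in bond order that N7-C9 has made, all at the transition state. Where on the way do they stand? The transition state is early in both paths.

And the two products, which you saw differ at C2? The reaction energy in electronic energy between the separate, relaxed molecules of the two sides at ωB97M-V/def2-TZVP//B3LYP-D3(BJ)/def2-SVP in the gas phase on path 1, -67.3 kcal/mol, and that on path 2, -68.1 kcal/mol, are about the same.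

How much hangs on the method? Set beside the first pair of barriers, the barrier in electronic energy above the separated molecules at B3LYP-D3(BJ)/def2-SVP in the gas phase on path 1, 4.4 kcal/mol, and that on path 2, 4.3 kcal/mol, are about the same.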